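Two aryl groups flank the reacting atoms in `Fc1ccc([N:1]=[N+:6]=[N-:5])cc1.S=[C:3]=[N:2]c1ccccc1>>Fc1ccc(-[n:1]2[n:6][n:5][c:3](=S)[n:2]2-c2ccccc2)cc1`. On the azide, N1 carries the fluorine-bearing ring, N5 is the terminal nitrogen, and N6 stands between these two. On the isothiocyanate, N2 carries the unsubstituted phenyl ring, while C3 carries the sulfur. Reading across the arrow, N1-N2 forms and N5-C3 forms. N2-C3 and N1-N6 each drop to a single bond, and the sulfur stays on C3 as a double bond outside the new ring. The drawn product contains a five-membered ring of four nitrogens and one carbon, with an aryl group on each of two neighbouring ring nitrogens.

The step drawn here, read from left to right, is a 1,3-dipolar cycloaddition of an organic azide to an isothiocyanate. This way round at the carbon-nitrogen double bond is one of several ways in which these two partners could add: at either double bond of the isothiocyanate group, and either way round at each; calculation alone does not settle which way such partners take in an experiment.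

How high is the saddle point of this step? And what does the phrase "the barrier" denote, once the kind of energy is allowed to change? Every number that comes now belongs to one and the same saddle point and one and the same pair of starting molecules; only the quantity that is quoted differs.

For the discussion of these numbers, barriers are counted from the separated molecules; unless something else is named they are given in electronic energy, in the gas phase, at ωB97M-V/def2-TZVP//B3LYP-D3(BJ)/def2-SVP. The calculation finds a 43.2 kcal/mol barrier at ωB97M-V/def2-TZVP//B3LYP-D3(BJ)/def2-SVP in the gas phase, in electronic energy, above the separated molecules.

What happens to this figure once the vibrations enter, beginning with their zero-point energy? With zero-point energy included, the step has a 43.5 kcal/mol barrier at ωB97M-V/def2-TZVP//B3LYP-D3(BJ)/def2-SVP in the gas phase, in electronic energy with zero-point energy, above the separated molecules. At B3LYP-D3(BJ)/def2-SVP in the gas phase, electronic energy with zero-point energy in place of electronic energy moves the barrier, counted from the separated molecules, by 0.3 kcal/mol, which counts as about the same.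

Enthalpy is the next kind to consider. In enthalpy, the step shows a 43.1 kcal/mol barrier at ωB97M-V/def2-TZVP//B3LYP-D3(BJ)/def2-SVP in the gas phase, in enthalpy, above the separated molecules. At B3LYP-D3(BJ)/def2-SVP in the gas phase, enthalpy in place of electronic energy moves the barrier, counted from the separated molecules, by 0.1 kcal/mol, which counts as about the same.

And where does the saddle point stand when free energy is quoted? The harmonic treatment places it at a 56.8 kcal/mol barrier at ωB97M-V/def2-TZVP//B3LYP-D3(BJ)/def2-SVP in the gas phase, in free energy (harmonic, 1 atm), above the separated molecules. At B3LYP-D3(BJ)/def2-SVP in the gas phase, free energy (harmonic, 1 atm) in place of electronic energy raises the barrier, counted from the separated molecules, by 13.6 kcal/mol.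

Does the treatment of the low modes matter to this figure? The low-mode treatment gives a 57.9 kcal/mol barrier at ωB97M-V/def2-TZVP//B3LYP-D3(BJ)/def2-SVP in the gas phase, in free energy (low modes after Grimme, 1 atm), above the separated molecules. At B3LYP-D3(BJ)/def2-SVP in the gas phase, free energy (low modes after Grimme, 1 atm) in place of electronic energy raises the barrier, counted from the separated molecules, by 14.7 kcal/mol.

One choice remains open. The standard state of a free energy for dissolved species is the reference concentration at which each species is taken to be present. On that footing, the harmonic treatment gives a 55.0 kcal/mol barrier at ωB97M-V/def2-TZVP//B3LYP-D3(BJ)/def2-SVP in the gas phase, in free energy (harmonic, 1 M), above the separated molecules. At B3LYP-D3(BJ)/def2-SVP in the gas phase, free energy (harmonic, 1 M) in place of electronic energy raises the barrier, counted from the separated molecules, by 11.8 kcal/mol. The low-mode treatment gives a 56.0 kcal/mol barrier at ωB97M-V/def2-TZVP//B3LYP-D3(BJ)/def2-SVP in the gas phase, in free energy (low modes after Grimme, 1 M), above the separated molecules. At B3LYP-D3(BJ)/def2-SVP in the gas phase, free energy (low modes after Grimme, 1 M) in place of electronic energy raises the barrier, counted from the separated molecules, by 12.8 kcal/mol.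

Where does the step lead, then, once the ring has closed? The step has a 10.1 kcal/mol reaction energy at B3LYP-D3(BJ)/def2-SVP in the gas phase, in electronic energy, between the minima at the two ends of the path. It also has a 4.0 kcal/mol reaction energy at ωB97M-V/def2-TZVP//B3LYP-D3(BJ)/def2-SVP in the gas phase, in electronic energy, between the minima at the two ends of the path.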